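Look at the board with us: `C[N:8](C)C.C[N+:7](C)(C)[CH3:3]>>C[N+:8](C)(C)[CH3:3].C[N:7](C)C`.

The forecaster thought that the amine coming in and the amine going out were one and the same species. It reasoned that the two sides should then match in energy. The forecaster concluded that the transition state would have to be symmetric, with N8-C3 and C3-N7 equal. It inferred that such a structure would have to be central on the path.

For the lengths, the forecaster assumed that each partial bond would be stretched by the amount usual for a group passing between two nitrogens. It judged that the methyl groups on both nitrogens should lengthen the partial bonds a little further. The forecaster concluded that both bonds should share one value.

On the barrier, the forecaster thought that a neutral nitrogen taking a methyl group from a cationic nitrogen should be intrinsically slow. It reasoned that a polar medium would stabilise the charged reactant more than the charge-dispersed transition state, and that this would raise the barrier. The forecaster argued that the methyl groups around the reacting carbon should push the barrier a bit higher still.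

Now we turn to the calculation.

As drawn, from left to right, this step is a bimolecular transfer of an alkyl group from an onium salt to an amine.

Partner A is `CN(C)C`, which bears N8, and partner B is `C[N+](C)(C)C`, which bears C3 and N7. On the left, a neutral nitrogen with three methyl groups faces a cationic nitrogen with four. On the right, the two nitrogens have exchanged these roles, and C3 has passed from N7 to N8. N8-C3 forms and C3-N7 breaks in the same step.

How many stages does the path have, and what sits at its top? The path has a single stage, and the saddle point has a single imaginary frequency of 582i cm-1. What does that mode do to the two bonds? Of the stretching of the two forming and breaking bonds in the imaginary mode, N8-C3 makes up 50%, and of the stretching of the two forming and breaking bonds in the imaginary mode, C3-N7 makes up 50%.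

Let us begin with the bond that must break. Partner B starts out with C3-N7 at 1.50 Å at the reactant end of the path. The optimised saddle point has C3-N7 at 2.01 Å at the transition state. The forecast of 2.12 Å for C3-N7 was 0.11 Å too long, which counts as a hit.

Next we look at the other nitrogen. The path finishes with N8-C3 at 1.50 Å at the product end of the path. The saddle point carries N8-C3 at 2.00 Å at the transition state. The forecast of 2.12 Å for N8-C3 was 0.12 Å too long, which counts as a hit. Side by side, N8-C3 at the transition state, 2.00 Å, and C3-N7, 2.01 Å, are about the same.

Lengths are one measure, and electrons give us another. By bond order is meant the Wiberg bond order in the IAO basis, by charge the IAO charge, at B3LYP-D3(BJ)/ma-def2-SVP (with p functions on hydrogen). The saddle point shows N8-C3 with a bond order of 0.43 at the transition state and C3-N7 with a bond order of 0.43. How far have the two bonds come? N8-C3 has covered 46% of the way to its product bond order, and C3-N7 has covered 54% of the way to its product bond order. On average the two forming and breaking bonds stand at 50% of their change in bond order. The blind forecast that the transition state would be central holds: this is a central transition state.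

Where does the charge go? We set each atom beside its own starting value. The arriving nitrogen shows N8 with a charge of -0.25 e at the reactant end of the path and N8 with a charge of -0.09 e at the transition state. The methyl carbon shows C3 with a charge of -0.28 e at the reactant end of the path and C3 with a charge of -0.22 e at the transition state. The departing nitrogen shows N7 with a charge of 0.09 e at the reactant end of the path and N7 with a charge of -0.09 e at the transition state. Counted over whole molecules, partner A has given up 0.36 e of charge at the transition state, and partner B has taken up 0.36 e of charge at the transition state.

That brings us to the energy, and we fix our terms on the board. Unless something else is named, barriers are counted from the separated molecules and given in electronic energy, in a conductor-like polarizable continuum model of acetonitrile, at B3LYP-D3(BJ)/def2-TZVP//B3LYP-D3(BJ)/ma-def2-SVP (with p functions on hydrogen); the geometries were optimised in that medium too. Comparing the two ends of the step, the calculation has a reaction energy of 0.0 kcal/mol at B3LYP-D3(BJ)/def2-TZVP//B3LYP-D3(BJ)/ma-def2-SVP (with p functions on hydrogen) in a conductor-like polarizable continuum model of acetonitrile, in electronic energy, between the separate, relaxed molecules of the two sides.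

What does the saddle point ask of each partner? Partner A needs 0.4 kcal/mol of electronic energy to distort partner A into its transition-state shape at B3LYP-D3(BJ)/ma-def2-SVP (with p functions on hydrogen) in a conductor-like polarizable continuum model of acetonitrile. Partner B needs 36.4 kcal/mol of electronic energy to distort partner B into its transition-state shape at B3LYP-D3(BJ)/ma-def2-SVP (with p functions on hydrogen) in a conductor-like polarizable continuum model of acetonitrile. Once the two are brought into contact, there is an electronic interaction energy of -16.8 kcal/mol between the two distorted partners at the transition state at B3LYP-D3(BJ)/ma-def2-SVP (with p functions on hydrogen) in a conductor-like polarizable continuum model of acetonitrile.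

How high is the barrier? Keeping the structures of the saddle point and of the minima on both sides as B3LYP-D3(BJ)/ma-def2-SVP (with p functions on hydrogen) gave them, the barrier in electronic energy above the separated molecules in a conductor-like polarizable continuum model of acetonitrile is 19.9 kcal/mol at B3LYP-D3(BJ)/ma-def2-SVP (with p functions on hydrogen), 22.3 kcal/mol at PBE0-D3(BJ)/def2-TZVP, 24.3 kcal/mol at ωB97M-V/def2-TZVP, 24.6 kcal/mol at ωB97X-D/def2-TZVP and 20.3 kcal/mol at B3LYP-D3(BJ)/def2-TZVP. The blind forecast of 28.0 kcal/mol for the barrier in electronic energy above the separated molecules at B3LYP-D3(BJ)/def2-TZVP//B3LYP-D3(BJ)/ma-def2-SVP (with p functions on hydrogen) in a conductor-like polarizable continuum model of acetonitrile was 7.7 kcal/mol too high.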